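In `COC(=O)[CH-:9][S@+:6](C)[CH2:2][C:5](C(F)(F)F)=[CH2:8]`, the carbon C9 carries a methyl ester group, one hydrogen and a formal negative charge. It is bonded to S6, which carries a formal positive charge and a methyl group and is drawn with a defined configuration. The third substituent on S6 is the methylene carbon C2, which is bonded to C5. C5 bears a trifluoromethyl group and is joined by a double bond to the terminal methylene carbon C8. The two formal charges sit on neighbouring atoms, and the molecule as a whole is neutral. The step leads from this molecule to `COC(=O)[C@H:9]([CH2:8][C:5](C(F)(F)F)=[CH2:2])[S:6]C`. As drawn, from left to right, this step is a [2,3]-sigmatropic rearrangement of an allylic sulfonium or ammonium ylide.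

The atoms that take part run as a chain: C9, S6, C2, C5, C8, with C9 and C8 at its two ends. One bond forms and one breaks. The new bond C8-C9 joins the two ends of the chain, and the bond C2-S6 breaks. Between these two sites, C5-C2 rises to a double bond and C8-C5 drops to a single bond. In the product, C9 is a stereocentre as drawn, bearing the ester group, one hydrogen, S6 and C8. S6 is an uncharged sulfur that bears the methyl group and C9. C2 is now the terminal methylene carbon on C5, which keeps its trifluoromethyl group, and C8 is a methylene link between C5 and C9. The product has no formal charges.

Geometries from B3LYP-D3(BJ)/def2-SVP; on them electronic energies in the gas phase, barriers from the reactant at its lowest located minimum. This step's barrier is 12.1 kcal/mol at M06-2X/def2-TZVP and 12.8 kcal/mol at ωB97M-V/def2-TZVP: it moves by +0.7 kcal/mol. Its class, 31 steps computed alike, has a median of +1.0 kcal/mol for that change, with eight of ten from +0.5 kcal/mol to +1.5 kcal/mol: this step lies inside that span. Add the class's median to a barrier at M06-2X/def2-TZVP: in eight of ten or more of these steps the sum lay within 0.5 kcal/mol of the barrier at ωB97M-V/def2-TZVP; on a next step of the class allow for as much. For this step too the sum came within the allowance: 13.1 kcal/mol, 0.3 kcal/mol from its barrier at ωB97M-V/def2-TZVP; with nothing added the two barriers lie 0.7 kcal/mol apart; this step is itself among the 31 steps counted.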